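`C/[N:6]=[N+:2](\C)[N-:9]C(=O)C(F)(F)F.CC(C)[C:8]#[CH:5]`

Methyl groups sit on N6 and N2 of the three-nitrogen chain, the trifluoroacetyl group sits on N9, and the isopropyl group sits on C8 of the alkyne. The other alkyne carbon, C5, carries a hydrogen. As drawn, N2 bears the formal positive charge and N9 the formal negative one. The reaction is `C/[N:6]=[N+:2](\C)[N-:9]C(=O)C(F)(F)F.CC(C)[C:8]#[CH:5]>>CC(C)[C:8]1=[CH:5][N:6](C)[N:2](C)[N:9]1C(=O)C(F)(F)F`.

The step drawn here, read from left to right, is a 1,3-dipolar cycloaddition of an azimine to an alkyne.

Which bonds must change? N6-C5 forms and N9-C8 forms. These two new bonds close the ring of five atoms drawn in `CC(C)[C:8]1=[CH:5][N:6](C)[N:2](C)[N:9]1C(=O)C(F)(F)F`. N6-N2 drops to a single bond, and the triple bond C5-C8 becomes the ring double bond.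

What would one expect from these structures? The forecaster reasoned that the trifluoroacetyl group would soak up the negative charge on N9. It expected this to lower the reactivity of the dipole somewhat. The forecaster reasoned that azimines were higher-lying and less stabilized dipoles than azides. It expected a barrier below that of a typical thermal azide-alkyne cycloaddition. The forecaster reasoned that the step would trade a nitrogen-nitrogen double bond and one alkyne pi bond for two new carbon-nitrogen single bonds. It thought that the two nitrogen-nitrogen single bonds of the product ring would be relatively weak. The forecaster reasoned that the charge-separated azimine would start high in energy, and it expected a strongly exothermic step.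

How high is the climb from the separated molecules? Energies are given in electronic energy at ωB97M-V/def2-TZVP//B3LYP-D3(BJ)/def2-SVP in the gas phase, unless something else is named, and a barrier is counted from the separated molecules. The calculation finds a barrier in electronic energy above the separated molecules at ωB97M-V/def2-TZVP//B3LYP-D3(BJ)/def2-SVP in the gas phase that comes to 11.3 kcal/mol. The blind forecast of 16.0 kcal/mol for the barrier in electronic energy above the separated molecules at ωB97M-V/def2-TZVP//B3LYP-D3(BJ)/def2-SVP in the gas phase came out 4.7 kcal/mol too high.

Does the count change with its starting point? The two partners also form a complex, and the same saddle point has a barrier in electronic energy above the complex of the two partners at ωB97M-V/def2-TZVP//B3LYP-D3(BJ)/def2-SVP in the gas phase that comes to 18.4 kcal/mol.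

How far apart do the two zeros lie? Counted from the complex of the two partners the barrier in electronic energy at B3LYP-D3(BJ)/def2-SVP in the gas phase is 9.7 kcal/mol higher than counted from the separated molecules. Keep basis-set superposition in mind: with a double-zeta basis, partners that sit close use each other's basis functions, so the complex and the saddle point both come out a few kcal/mol too low relative to the separated molecules.

What happens when the structures stay and the method changes? Keeping the structures of the saddle point and of the minima on both sides as B3LYP-D3(BJ)/def2-SVP gave them, the barrier in electronic energy above the separated molecules in the gas phase is 4.4 kcal/mol at B3LYP-D3(BJ)/def2-SVP, 10.7 kcal/mol at B3LYP-D3(BJ)/def2-TZVP, 9.4 kcal/mol at PBE0-D3(BJ)/def2-TZVP, 11.3 kcal/mol at ωB97X-D/6-311+G(d,p) and 11.3 kcal/mol at ωB97M-V/def2-TZVP. Each method can also be set against the one that supplied the geometries. Set against B3LYP-D3(BJ)/def2-SVP, B3LYP-D3(BJ)/def2-TZVP//B3LYP-D3(BJ)/def2-SVP raises the barrier, counted from the separated molecules, by 6.3 kcal/mol, both in electronic energy in the gas phase. In the same comparison, set against B3LYP-D3(BJ)/def2-SVP, PBE0-D3(BJ)/def2-TZVP//B3LYP-D3(BJ)/def2-SVP raises the barrier, counted from the separated molecules, by 5.0 kcal/mol, both in electronic energy in the gas phase. The third comparison runs alike: set against B3LYP-D3(BJ)/def2-SVP, ωB97X-D/6-311+G(d,p)//B3LYP-D3(BJ)/def2-SVP raises the barrier, counted from the separated molecules, by 6.9 kcal/mol, both in electronic energy in the gas phase.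

What does a surrounding continuum do to the climb? Going from the gas phase to a conductor-like polarizable continuum model of acetonitrile at B3LYP-D3(BJ)/def2-SVP, in electronic energy, raises the barrier, counted from the separated molecules, by 5.8 kcal/mol, and going from the gas phase to the SMD (solvation model based on density) continuum model of acetonitrile at B3LYP-D3(BJ)/def2-SVP, in electronic energy, raises the barrier, counted from the separated molecules, by 4.9 kcal/mol. For the other solvent, going from the gas phase to a conductor-like polarizable continuum model of toluene at B3LYP-D3(BJ)/def2-SVP, in electronic energy, raises the barrier, counted from the separated molecules, by 3.3 kcal/mol, and going from the gas phase to the SMD (solvation model based on density) continuum model of toluene at B3LYP-D3(BJ)/def2-SVP, in electronic energy, raises the barrier, counted from the separated molecules, by 1.5 kcal/mol.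

Where does the step lead? The calculation assigns it a -63.3 kcal/mol reaction energy in electronic energy between the separate, relaxed molecules of the two sides at ωB97M-V/def2-TZVP//B3LYP-D3(BJ)/def2-SVP in the gas phase. The blind forecast of -52.0 kcal/mol for the reaction energy in electronic energy between the separate, relaxed molecules of the two sides at ωB97M-V/def2-TZVP//B3LYP-D3(BJ)/def2-SVP in the gas phase came out 11.3 kcal/mol too high. The path has a -49.6 kcal/mol reaction energy in electronic energy between the minima at the two ends of the path at ωB97M-V/def2-TZVP//B3LYP-D3(BJ)/def2-SVP in the gas phase. It also shows a -50.5 kcal/mol reaction energy in electronic energy between the minima at the two ends of the path at B3LYP-D3(BJ)/def2-SVP in the gas phase.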